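Which bonds have to be made and broken in `C/[N:4]=[N+:7](\C)[N-:5]C1CC1.C1C[CH:1]=[CH:9]O1>>C[N:4]1[N:7](C)[N:5](C2CC2)[C@@H:9]2OCC[C@H:1]12`, and what barrier does this step have in two kinds of calculation?

As drawn, from left to right, this step is a 1,3-dipolar cycloaddition of an azimine to an alkene.

Two bonds have to be made: N4-C1 and N5-C9. Nothing has to break outright: N4-N7 drops to a single bond, and C1-C9 drops to a single bond. N7-N5 is drawn as a single bond on both sides of the arrow.

The azimine is an open chain of three nitrogen atoms. N4, at one end, carries a methyl group and is joined to N7 by a double bond. N7, the central atom, carries the second methyl group and the formal positive charge. N5, at the other end, carries the formal negative charge and a cyclopropyl group, whose ring of three carbons is untouched in the drawn product.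

The alkene is a five-membered ring of four carbons and one oxygen, with its double bond between C1 and C9. C9 carries one hydrogen and is bonded to the ring oxygen. C1 carries one hydrogen and is bonded to a ring methylene group. A second methylene group links that one to the oxygen.

The transition state is exo, and at the saddle point the reacting atoms form a ring of five atoms.

The product has a new five-membered ring of N4, N7, N5, C9 and C1, fused to the oxygen ring through C1-C9, and its formal charges are gone. C9 now bears N5 beside the ring oxygen, C1 bears N4, and both are drawn as stereocentres.

The geometries come from B3LYP-D3(BJ)/def2-SVP; the barriers, electronic energies in the gas phase, count from the separated molecules. The barrier of this step: 2.3 kcal/mol at B3LYP-D3(BJ)/def2-SVP; 8.5 kcal/mol at ωB97M-V/def2-TZVP; the move, +6.2 kcal/mol. Its class, 154 steps computed alike, has a median of +7.6 kcal/mol for that change, with eight of ten from +5.4 kcal/mol to +9.5 kcal/mol: this step lies inside that span. What to allow for on a next step of this class computed alike: 2.2 kcal/mol around the barrier at B3LYP-D3(BJ)/def2-SVP with the class's median added, as in eight of ten or more of these steps. For this step the sum is 9.9 kcal/mol and the barrier at ωB97M-V/def2-TZVP 8.5 kcal/mol: 1.4 kcal/mol apart, within the allowance.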